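Which of all the numbers I see for this one step is the barrier?

Begin with what the drawing of the step shows: `C[c:2]1nc[cH:7][n:1][n:5]1.c1cc(C[C:9]#[CH:6])co1>>C[c:2]1nc[cH:7][c:9](Cc2ccoc2)[cH:6]1.[N:1]#[N:5]`. In the six-membered ring on the left, C2 carries a methyl group and is bonded to N5, C7 carries a hydrogen and is bonded to N1, and N1 and N5 are bonded to each other. In the alkyne, C6 carries a hydrogen, and C9 carries a methylene group that links it to a furan ring. As drawn, two bonds form, C2-C6 and C7-C9, and two break, C2-N5 and N1-C7. The right side holds a new six-membered ring with one nitrogen, and dinitrogen beside it.

So your question divides into smaller ones. How high does the saddle point lie? In which kind of energy is that height counted? From which starting point? And where does the step end?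

The step drawn here, read from left to right, is a Diels-Alder reaction of a triazine or pyridazine with an alkyne in which dinitrogen leaves in the same kinetic step. From the saddle point the path followed at this level leads down to the aromatic ring and dinitrogen; at the bicyclic adduct's geometry, far below the saddle point, it crosses a nearly flat shelf, falling only a little, without stopping at a minimum: on this path cycloaddition and loss of dinitrogen are one step.

One saddle point, then, and several correct ways to quote it. For a common footing, unless something else is named, barriers are counted from the separated molecules and given in electronic energy, in the gas phase, at ωB97M-V/def2-TZVP//B3LYP-D3(BJ)/def2-SVP. On that footing the step has a barrier that comes to 21.4 kcal/mol above the separated molecules, in electronic energy at ωB97M-V/def2-TZVP//B3LYP-D3(BJ)/def2-SVP in the gas phase.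

Now go from one kind of energy to the next. The next entry is a barrier that comes to 22.6 kcal/mol above the separated molecules, in electronic energy with zero-point energy at ωB97M-V/def2-TZVP//B3LYP-D3(BJ)/def2-SVP in the gas phase. After it stands a barrier that comes to 21.8 kcal/mol above the separated molecules, in enthalpy at ωB97M-V/def2-TZVP//B3LYP-D3(BJ)/def2-SVP in the gas phase.

The free energy of activation is the difference in free energy between the saddle point and its starting point, the quantity that enters the rate constant of transition state theory.

The calculation assigns the step a barrier that comes to 36.9 kcal/mol above the separated molecules, in free energy (harmonic, 1 atm) at ωB97M-V/def2-TZVP//B3LYP-D3(BJ)/def2-SVP in the gas phase. A separate treatment of the low modes gives a barrier that comes to 37.1 kcal/mol above the separated molecules, in free energy (low modes after Grimme, 1 atm) at ωB97M-V/def2-TZVP//B3LYP-D3(BJ)/def2-SVP in the gas phase. The other standard state brings a barrier that comes to 35.0 kcal/mol above the separated molecules, in free energy (harmonic, 1 M) at ωB97M-V/def2-TZVP//B3LYP-D3(BJ)/def2-SVP in the gas phase. With both choices in place, the step has a barrier that comes to 35.2 kcal/mol above the separated molecules, in free energy (low modes after Grimme, 1 M) at ωB97M-V/def2-TZVP//B3LYP-D3(BJ)/def2-SVP in the gas phase.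

Everything so far counts from the separated molecules. The two partners also form a complex, the minimum at the reactant end of the path. The step then has a barrier that comes to 28.1 kcal/mol above the complex of the two partners, in electronic energy at ωB97M-V/def2-TZVP//B3LYP-D3(BJ)/def2-SVP in the gas phase. The free-energy counterpart is a barrier that comes to 31.2 kcal/mol above the complex of the two partners, in free energy (harmonic, 1 M) at ωB97M-V/def2-TZVP//B3LYP-D3(BJ)/def2-SVP in the gas phase.

How far apart do the two zeros lie? Counted from the complex of the two partners the barrier in electronic energy at B3LYP-D3(BJ)/def2-SVP in the gas phase is 9.7 kcal/mol higher than counted from the separated molecules. Keep basis-set superposition in mind: with a double-zeta basis, partners that sit close use each other's basis functions, so the complex and the saddle point both come out a few kcal/mol too low relative to the separated molecules.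

Last comes the end of the path. The step has a reaction energy of -92.1 kcal/mol between the minima at the two ends of the path, in electronic energy at B3LYP-D3(BJ)/def2-SVP in the gas phase. It also has a reaction energy of -96.1 kcal/mol between the minima at the two ends of the path, in electronic energy at ωB97M-V/def2-TZVP//B3LYP-D3(BJ)/def2-SVP in the gas phase.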